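What can be read off the drawing before anything is computed? Both reactants, `CO[C:2]1=[CH:5][C@@H:4](c2ccncc2)[C:8]1=O` and `CO[C:2]1=[CH:5][C@H:4](C[Si](C)(C)C)[C:8]1=O`, are drawn as four-membered rings. A methoxy group sits on C2, C5 carries a hydrogen, and C8 carries the carbonyl oxygen. The one difference is the group on C4: a 4-pyridyl ring in one member, a (trimethylsilyl)methyl group in the other. Written out for the 4-pyridyl member, the step is `CO[C:2]1=[CH:5][C@@H:4](c2ccncc2)[C:8]1=O>>CO[C:2](/[CH:5]=[CH:4]\c1ccncc1)=[C:8]=O`. C8-C4 breaks, C8-C2 rises to a double bond, C5-C4 rises to a double bond and C2-C5 drops to a single bond. The varied group therefore sits directly on an atom that loses a bond. The product is drawn with C8 as the end of a ketene, and the group on C4 stands on the new double bond. The drawing says nothing about how high either barrier is.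

What should such a group do to the opening? The forecaster reasoned that both groups turn inward toward the ketene end. It argued that inward turning would penalise a group that donates into the breaking bond. To the forecaster the (trimethylsilyl)methyl group was such a donor. The 4-pyridyl ring was expected to accept electron density from the breaking bond and to tuck inward with ease. The forecaster concluded that the 4-pyridyl member would have the lower barrier, and it guessed a gap between the two.

For the barriers, unless something else is named, an energy here is an electronic energy at ωB97M-V/def2-TZVP on geometries from B3LYP-D3(BJ)/def2-SVP in the gas phase, and a barrier is counted from the minimum at the reactant end of the path. The blind forecast that the 4-pyridyl member would have the lower barrier holds: the barrier in electronic energy above the minimum at the reactant end of the path at ωB97M-V/def2-TZVP//B3LYP-D3(BJ)/def2-SVP in the gas phase for the 4-pyridyl member, 33.2 kcal/mol, is lower than that for the (trimethylsilyl)methyl member, 38.4 kcal/mol. On the width of the gap, the blind forecast of 4.0 kcal/mol for the gap by which the 4-pyridyl member would lie below the other, both barriers taken in electronic energy above the minimum at the reactant end of the path at ωB97M-V/def2-TZVP//B3LYP-D3(BJ)/def2-SVP in the gas phase, came out 1.2 kcal/mol too small, which counts as a hit. With the group on C4 exchanged, the barrier in electronic energy above the minimum at the reactant end of the path at ωB97M-V/def2-TZVP//B3LYP-D3(BJ)/def2-SVP in the gas phase of the 4-pyridyl member lies 5.2 kcal/mol below that of the (trimethylsilyl)methyl member. Does that difference hang on the method? The 4-pyridyl member has a barrier for the 4-pyridyl member of 28.5 kcal/mol in electronic energy above the minimum at the reactant end of the path at B3LYP-D3(BJ)/def2-SVP in the gas phase. The (trimethylsilyl)methyl member has a barrier for the (trimethylsilyl)methyl member of 34.5 kcal/mol in electronic energy above the minimum at the reactant end of the path at B3LYP-D3(BJ)/def2-SVP in the gas phase.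

Now the saddle points, and the bond that the change touches directly: how far has C8-C4 gone in each? The bond orders are of Wiberg's kind, in the IAO basis and the charges are IAO charges, at B3LYP-D3(BJ)/def2-SVP. The share of its change in bond order that C8-C4 has made at the transition state of the (trimethylsilyl)methyl member, 64%, and that at the transition state of the 4-pyridyl member, 67%, are about the same, and the transition state is late in both members. Where does each step end? The reaction energy in electronic energy between the minima at the two ends of the path at ωB97M-V/def2-TZVP//B3LYP-D3(BJ)/def2-SVP in the gas phase for the 4-pyridyl member, 14.2 kcal/mol, is higher than that for the (trimethylsilyl)methyl member, 12.3 kcal/mol.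

That leaves the charges at the two ends of the breaking bond. C4, the atom that carries the changed group, is the one to check at the outset. The charge on C4 at the transition state of the (trimethylsilyl)methyl member, -0.16 e, is more positive than that at the transition state of the 4-pyridyl member, -0.19 e. What charge sits on the other end, C8? The charge on C8 at the transition state of the (trimethylsilyl)methyl member, 0.30 e, is more negative than that at the transition state of the 4-pyridyl member, 0.35 e. Does the charge on C8 at the transition state go along with the barrier in this pair?

In this pair the lower barrier in electronic energy above the minimum at the reactant end of the path at ωB97M-V/def2-TZVP//B3LYP-D3(BJ)/def2-SVP in the gas phase goes with the more positive charge on C8 at the transition state.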